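Which bonds change in `COC(=O)[N-:9][N+:3](C)=[CH2:6].CO[C:8](C)=[CH2:5]>>COC(=O)[N:9]1[N:3](C)[CH2:6][C@:8](C)(OC)[CH2:5]1`, and how high is the barrier of this step?

As drawn, from left to right, this step is a 1,3-dipolar cycloaddition of an azomethine imine to an alkene.

Two bonds have to be made, C6-C8 and N9-C5, and each joins an end of the azomethine imine to an end of the alkene. Nothing has to be broken outright: the double bonds C6-N3 and C8-C5 each drop to a single bond. Take the azomethine imine, `COC(=O)[N-:9][N+:3](C)=[CH2:6]`, a neutral molecule that carries two formal charges. N3 holds the positive charge, a methyl group and the double bond to the methylene carbon C6. Its neighbour N9 holds the negative charge and a methoxycarbonyl group. The alkene is `CO[C:8](C)=[CH2:5]`. C5 is a methylene carbon with two hydrogens, and C8 carries a methoxy group and a methyl group. The product, `COC(=O)[N:9]1[N:3](C)[CH2:6][C@:8](C)(OC)[CH2:5]1`, has one new five-membered ring made of N9, N3, C6, C8 and C5, and it carries formal charges on neither nitrogen. C8 now bears the methoxy group, the methyl group, C5 and C6, and it is a stereocentre with the configuration as drawn.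

In this class two molecules meet at the saddle point; its barriers here are measured from the separated molecules, at B3LYP-D3(BJ)/def2-SVP, on that level's own geometries and harmonic frequencies, each gas ideal at 1 atm, 298.15 K. To reach a free energy of activation the electronic barrier is corrected for zero-point energy, for thermal enthalpy and, through minus the temperature times its change, for entropy. In free energy the barrier of this step reads 23.8 kcal/mol, in electronic energy 9.2 kcal/mol: they differ by the correction, +14.6 kcal/mol. The entropy term alone comes to +14.0 kcal/mol: at the saddle point two molecules move as one unit, and free motion has turned into vibration. Counted over 339 of the class's steps, the correction has a median of +15.1 kcal/mol; the middle four fifths reach from +14.2 kcal/mol to +16.0 kcal/mol; the step told here lies inside that range. To estimate a further step of this class, add 15.1 kcal/mol to its electronic barrier and expect to be within 0.9 kcal/mol, as for at least four in five counted steps. 9.2 kcal/mol plus 15.1 kcal/mol makes 24.3 kcal/mol; computed: 23.8 kcal/mol; the gap, 0.5 kcal/mol, lies inside the margin.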